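Study notes on one step, as drawn: `Fc1cccc([C:9]#[N+:5][O-:2])c1.COC(=O)[C:6]#[C:8]C(F)(F)F>>COC(=O)[c:6]1[o:2][n:5][c:9](-c2cccc(F)c2)[c:8]1C(F)(F)F`.

As drawn, from left to right, this step is a 1,3-dipolar cycloaddition of a nitrile oxide to an alkyne.

Left side to begin with. The nitrile oxide carries a fluorophenyl ring on C9, with the fluorine meta to C9. Its reacting chain runs C9, N5, O2: C9 is triply bonded to N5, N5 holds a formal plus charge, and O2 holds a formal minus charge and has N5 as its one neighbour. The second molecule is an alkyne substituted at both ends: C6 carries a methyl ester through the ester's carbonyl carbon, and C8 carries a trifluoromethyl group. None of C9, C8 and C6 bears a hydrogen.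

The right side is one neutral molecule, an isoxazole: a five-membered ring made of O2, N5, C9, C8 and C6, in that order round the ring. Each of the three ring carbons holds one substituent. New on the product side are C9-C8 and O2-C6: the carbon with the fluorophenyl ring joins the carbon with the trifluoromethyl group, and the oxygen joins the carbon with the ester. No pair of atoms bonded on the left comes apart. C9-N5 is drawn triple on the left and double in the ring. C8-C6 is likewise drawn triple on the left and double in the ring. The formal charges on N5 and O2 are absent from the right side.

A reaction energy is the difference between the separate, relaxed molecules of the two sides; the energies are electronic, in the gas phase; both levels are run on one set of geometries, from B3LYP-D3(BJ)/def2-SVP.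

This step's reaction energy reads -82.8 kcal/mol at M06-2X/def2-TZVP and -87.8 kcal/mol at ωB97M-V/def2-TZVP: a shift of -5.0 kcal/mol.

Among the 231 steps counted for this class, the shift has a median of -4.8 kcal/mol, eight of ten from -5.4 kcal/mol to -3.9 kcal/mol; this step, one of those counted, lies inside that span.

As to a further step of the class, the estimate of the reaction energy at ωB97M-V/def2-TZVP is the value at M06-2X/def2-TZVP less 4.8 kcal/mol, usually to within 0.9 kcal/mol (how far the span above reaches from its median); it is the shift's spread that the margin measures: how near either level comes to the true value is another matter.

Worked on this step, -82.8 kcal/mol less 4.8 kcal/mol makes -87.6 kcal/mol; at ωB97M-V/def2-TZVP the calculation gives -87.8 kcal/mol; 0.2 kcal/mol apart, inside the margin.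

How often such an estimate holds was counted on some computed cases of the class; for further cases it may hold less often.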